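`C[N:4]([SiH3:1])[CH:8]=[O:3]>>C/[N:4]=[CH:8]/[O:3][SiH3:1]`

`COc1cccc([C:8](=[O:3])[N:4](C)[SiH3:1])c1>>COc1cccc(/[C:8]([O:3][SiH3:1])=[N:4]\C)c1`

Each of the two reactions drawn here, read from left to right, is a 1,3-shift of a silyl group from nitrogen to oxygen.

The one change is the group on C8: a hydrogen atom in the hydrogen member, a 3-methoxyphenyl ring in the 3-methoxyphenyl member. The hydrogen member starts from a formamide. Its C8 carries the hydrogen, is double-bonded to O3 and single-bonded to N4, and N4 holds a methyl group and the silyl group, whose silicon is Si1. The 3-methoxyphenyl member starts from the matching benzamide, with the same methyl and silyl groups on N4. A ring carbon is bonded to C8, and the methoxy group stands meta to that carbon. In both reactions Si1-O3 forms and Si1-N4 breaks. N4-C8 rises to a double bond, and C8-O3 drops to a single bond. The varied group sits on C8, the atom between N4 and O3. C8 keeps its three neighbours through the shift. The group stands next to the two atoms that trade the bond to Si1, one bond from N4 and one from O3. Each product is a silyl imidate: Si1 is bonded to O3, and N4 carries the methyl group and C8.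

Two barriers that lie 1.0 kcal/mol or less apart count as too close to call; one set of geometries, from B3LYP-D3(BJ)/def2-SVP, serves both levels; all barriers here are electronic energies in the gas phase; the zero of both barriers is the reactant at its lowest located minimum.

The hydrogen member comes to a barrier of 16.5 kcal/mol at B3LYP-D3(BJ)/def2-SVP, the 3-methoxyphenyl member to one of 11.2 kcal/mol; between the two lies a gap of 5.3 kcal/mol, the 3-methoxyphenyl member being the lower.

For the hydrogen member the barrier at B3LYP-D3(BJ)/def2-TZVP is 15.9 kcal/mol, for the 3-methoxyphenyl member it is 10.7 kcal/mol; between the two lies a gap of 5.2 kcal/mol, the 3-methoxyphenyl member being the lower.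

With the change of level the hydrogen member's barrier moves by -0.6 kcal/mol and the 3-methoxyphenyl member's by -0.5 kcal/mol; the 3-methoxyphenyl member's barrier less the hydrogen member's makes a gap of -5.3 kcal/mol before the change and of -5.2 kcal/mol after, a move of 0.1 kcal/mol.

With 244 pairs of 171 reactions of this class counted, a single barrier moves by a median of 0.5 kcal/mol, the gap of a pair by a median of 0.2 kcal/mol, signs left aside; eight of ten gaps stay within 0.4 kcal/mol; where the gap is called at B3LYP-D3(BJ)/def2-SVP, in 162 pairs, the order holds at B3LYP-D3(BJ)/def2-TZVP in 150, turns in none and is too close to call in 12; the count takes in this pair too.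

Should a further pair of this class come up, the estimate of the gap at B3LYP-D3(BJ)/def2-TZVP is the gap at B3LYP-D3(BJ)/def2-SVP, to within 0.4 kcal/mol in eight cases of ten; a barrier by itself moves by 0.5 kcal/mol in the median, at least twice as far as a gap (0.2 kcal/mol); these numbers are on the change of level alone, not on how true either level is.

For this pair the gap's move is 0.1 kcal/mol: within the 0.4 kcal/mol that covers eight cases of ten; the order of the two holds, with the 3-methoxyphenyl member the lower at B3LYP-D3(BJ)/def2-SVP as at B3LYP-D3(BJ)/def2-TZVP.

How often such an estimate holds was counted on some computed cases of the class; for further cases it may hold less often.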